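`C[N+:1]([C-:4](c1ccc(Br)cc1)[CH:7]=[CH2:5])=[CH2:2]`

The bond to be made, C2-C5, and the three bonds that change order, N1-C2, C7-C5 and C4-C7, all lie in `C[N+:1]([C-:4](c1ccc(Br)cc1)[CH:7]=[CH2:5])=[CH2:2]>>C[N:1]1[C:4](c2ccc(Br)cc2)=[CH:7][CH2:5][CH2:2]1`. As drawn, from left to right, this step is a 1,5-electrocyclisation of a C-vinyl azomethine ylide.

The reactant `C[N+:1]([C-:4](c1ccc(Br)cc1)[CH:7]=[CH2:5])=[CH2:2]` is an open chain of five heavy atoms, running C2, N1, C4, C7, C5, with a methylene group at each end. N1 carries the positive formal charge and a methyl group, and it is double-bonded to C2. C4 carries the negative formal charge and a para-bromophenyl group, and it has single bonds to N1 and to C7. C7 bears one hydrogen and is double-bonded to C5. The two chain ends, C2 and C5, each bear two hydrogens and have no bond between them as drawn. The methyl group on N1 and the aryl group on C4 stand outside the bonds that change.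

In this step C2-C5 forms and joins the two methylene ends. N1-C2 drops to a single bond, C7-C5 drops to a single bond, and C4-C7 rises to a double bond. No bond breaks as drawn, and every link of the open chain is still present in the product.

The product `C[N:1]1[CH2:2][CH2:5][CH:7]=[C:4]1c1ccc(Br)cc1` is a neutral five-membered ring with one nitrogen, closed through the new link between the former chain ends. N1 now bears no formal charge and has three single bonds, and C4 bears the aryl group beside its double bond to C7.

Gas phase, electronic energies, barriers from the reactant at its lowest located minimum; the geometries come from B3LYP-D3(BJ)/def2-SVP. From B3LYP-D3(BJ)/def2-SVP to B3LYP-D3(BJ)/def2-TZVP this step's barrier goes from 10.8 kcal/mol to 11.1 kcal/mol: by +0.3 kcal/mol. Eight of ten of the 93 steps of its class computed alike show a move between +0.3 kcal/mol and +1.0 kcal/mol, with a median of +0.5 kcal/mol: this step lies at the lower edge of that span. Between B3LYP-D3(BJ)/def2-SVP and B3LYP-D3(BJ)/def2-TZVP the class's median move is small, +0.5 kcal/mol: on a next step of this class computed alike it is the allowance that counts: 0.5 kcal/mol around the barrier at B3LYP-D3(BJ)/def2-SVP with the median added, as in eight of ten or more of these steps. On this step itself 10.8 kcal/mol with the median added gives 11.3 kcal/mol, 0.2 kcal/mol from the 11.1 kcal/mol at B3LYP-D3(BJ)/def2-TZVP: within that allowance; taken as it is, the barrier at B3LYP-D3(BJ)/def2-SVP misses that at B3LYP-D3(BJ)/def2-TZVP by 0.3 kcal/mol; this step is one of the 93 steps counted.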